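In `FC(F)[C:5]#[N+:7][S-:4].C/[CH:2]=[N:6]/c1ccc(Cl)cc1>>C[C@H:2]1[S:4][N:7]=[C:5](C(F)F)[N:6]1c1ccc(Cl)cc1`, a difluoromethyl group sits on C5, a methyl group and one hydrogen sit on C2, and a chlorophenyl group, its chlorine para to the attachment point, sits on N6. As drawn, from left to right, this step is a 1,3-dipolar cycloaddition of a nitrile sulfide to an imine.

What are the two molecules on the left? The nitrile sulfide `FC(F)[C:5]#[N+:7][S-:4]` is an open chain of C5, N7 and S4. C5 and N7 share a triple bond, N7 has a formal positive charge, and S4, at the end of the chain, has a formal negative charge. The imine `C/[CH:2]=[N:6]/c1ccc(Cl)cc1` has a double bond between C2 and N6.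

What stands on the right? The product `C[C@H:2]1[S:4][N:7]=[C:5](C(F)F)[N:6]1c1ccc(Cl)cc1` is one molecule with a ring of five atoms, running C2, S4, N7, C5, N6 and back to C2. It has no formal charges. The one double bond in this ring joins N7 and C5.

Which bonds are new, and which are gone? Two bonds are new: C5-N6 and S4-C2. No pair of bonded atoms comes apart. C5-N7 drops from a triple bond to a double bond, and N6-C2 drops to a single bond.

What surrounds the reacting atoms on the product side? C2 bears the methyl group, one hydrogen, S4 and N6, and it is drawn with a defined configuration. N6 is bonded to C2, C5 and the chlorophenyl group. C5 is bonded to N6, N7 and the difluoromethyl group. S4 has two neighbours, C2 and N7.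

All energies are electronic energies in the gas phase; each reaction energy is taken between the separate, relaxed molecules of the two sides; only the level of the energy changes: the geometries are those of B3LYP-D3(BJ)/def2-SVP. This step's reaction energy reads -47.3 kcal/mol at B3LYP-D3(BJ)/def2-SVP and -53.0 kcal/mol at ωB97M-V/def2-TZVP; that is a shift of -5.7 kcal/mol. In this class, with 69 steps counted, the median shift is -5.4 kcal/mol, with eight of ten between -6.8 kcal/mol and -4.4 kcal/mol; among those counted, this step lies inside that span. For a further step in this class, its reaction energy at B3LYP-D3(BJ)/def2-SVP less 5.4 kcal/mol stands for the one at ωB97M-V/def2-TZVP, give or take 1.4 kcal/mol (how far the span above reaches from its median); what the margin covers is the shift's spread among the counted steps, not the error of either level. For this step the rule yields -47.3 kcal/mol less 5.4 kcal/mol, that is -52.7 kcal/mol; the calculation at ωB97M-V/def2-TZVP has -53.0 kcal/mol, 0.3 kcal/mol away, inside the margin.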